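`[CH:6]#[N+:5][O-:4].CC[C:7](C(C)(C)C)=[S:9]>>CC[C@:7]1(C(C)(C)C)[O:4][N:5]=[CH:6][S:9]1`

`Cl[C:6]#[N+:5][O-:4].CC[C:7](C(C)(C)C)=[S:9]>>CC[C@:7]1(C(C)(C)C)[O:4][N:5]=[C:6](Cl)[S:9]1`

The pair shown is made of two reactions of a single class: each time, from left to right as drawn, a 1,3-dipolar cycloaddition of a nitrile oxide to a thiocarbonyl group.

Both reactions share one left-hand partner, the thiocarbonyl compound `CC[C:7](=[S:9])C(C)(C)C`, in which C7 carries an ethyl group and a tert-butyl group and is doubly bonded to S9. The second molecule on the left-hand side is the nitrile oxide: `[CH:6]#[N+:5][O-:4]` in the hydrogen member and `[O-:4][N+:5]#[C:6]Cl` in the chloro member. Each is a chain of C6, N5 and O4, drawn with a triple bond between C6 and N5, a positive formal charge on N5 and a negative one on O4. The right-hand side of each reaction is a single molecule, `CC[C@:7]1(C(C)(C)C)[O:4][N:5]=[CH:6][S:9]1` in the hydrogen member and `CC[C@:7]1(C(C)(C)C)[O:4][N:5]=[C:6](Cl)[S:9]1` in the chloro member, built on a five-membered ring of C7, O4, N5, C6 and S9. Its new bonds are C6-S9 and O4-C7. The triple bond C6-N5 is drawn as a double bond there, S9-C7 drops to a single bond, and both formal charges are gone. The one group changed is the substituent on C6: a hydrogen atom in the hydrogen member, a chlorine atom in the chloro member. On the left-hand side it sits on the carbon end of the triple bond. On the right-hand side it sits on the ring carbon between N5 and S9. On both sides, then, it stands directly on an atom whose bonds change.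

For both members the reaction energy is taken between the separate, relaxed molecules of the two sides, right-hand side less left-hand side; neither the level nor the medium changes: each number is a reaction energy at B3LYP-D3(BJ)/def2-SVP in the gas phase; which member has the lower, that is the more negative, reaction energy is said only for differences above 1.0 kcal/mol; neither kind of energy has structures of its own: structures and harmonic frequencies are those of B3LYP-D3(BJ)/def2-SVP; in the free energies the temperature is 298.15 K and each molecule is an ideal gas at 1 atm; where two molecules become one, the free motion of two is traded for vibration in one, and the entropy so lost puts the reaction energy in free energy above the electronic one.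

In electronic energy the reaction energy of the hydrogen member is -42.5 kcal/mol and that of the chloro member -50.7 kcal/mol: the chloro member is lower in reaction energy by 8.2 kcal/mol.

The reaction energies in free energy are -26.2 kcal/mol (the hydrogen member) and -33.2 kcal/mol (the chloro member); the two differ by 7.0 kcal/mol, with the chloro member the lower.

On paper, the chloro member's reaction forwards and the hydrogen member's backwards add up to an exchange, whose energy is the chloro member's reaction energy less the hydrogen member's.

Between electronic energy and free energy the shifts in reaction energy are +16.3 kcal/mol for the hydrogen member, +17.5 kcal/mol for the chloro member: the difference goes from -8.2 kcal/mol to -7.0 kcal/mol, a change of 1.2 kcal/mol.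

In this class, where 83 pairs of 59 reactions are counted, signs aside, the median is 16.4 kcal/mol for a reaction energy's shift and 0.8 kcal/mol for a difference's change, and 1.0 kcal/mol bounds the change in eight pairs out of ten; a lower member can be named in electronic energy in 55 pairs: in free energy the same member is lower in 53, the other in none, and the call is too close in 2; the pairs counted for the class include this pair.

For one more pair from the class, no correction is applied: the difference in electronic energy is taken over in free energy, and eight times out of ten that misses by 1.0 kcal/mol or less; the ranking is kept in 53 of 55 ranked pairs; one reaction energy alone shifts by 16.4 kcal/mol in the median, at least double the 0.8 kcal/mol of a difference; whether the harmonic treatment is right in itself, these counts do not say.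

Carried over unchanged, this pair's difference would be off by 1.2 kcal/mol, outside the 1.0 kcal/mol allowed; the ranking is the same both times: the chloro member lies lower in electronic energy and in free energy.

How often such an estimate holds was counted on some computed cases of the class; for further cases it may hold less often.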